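The reaction is `[CH:6]#[N+:8][S-:2].CO[C:3]#[CH:7]>>CO[c:3]1[cH:6][n:8][s:2][cH:7]1`. In `[CH:6]#[N+:8][S-:2]`, three atoms stand in a row: C6 bears one hydrogen and is triply bonded to N8, N8 bears the formal positive charge, and S2 at the far end bears the formal negative charge. In `CO[C:3]#[CH:7]`, the triple bond joins C3 and C7; C3 carries the methoxy group through its oxygen, and C7 carries one hydrogen. C6 and S2 are the two ends of the first molecule, and C3 and C7 are the two ends of the second, so each end of one molecule can meet an end of the other.

The product `CO[c:3]1[cH:6][n:8][s:2][cH:7]1` shows which pairing occurs. Two bonds form, C6-C3 and S2-C7. The carbon bearing the methoxy group is thus bonded to C6, and C7, still bearing its hydrogen, is bonded to sulfur. C6-N8 and C3-C7, the two triple bonds of the starting molecules, end up as ring bonds of the product. The product is a ring of five atoms, with nitrogen and sulfur as neighbours.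

The drawings fix the connectivity and nothing further. They name the bonds at stake and leave the course of the reaction open. Where along the path does the transition state lie? How high is it? Do the two new bonds change together or one after the other? In how many stages does the path run?

Energies are given in electronic energy at B3LYP-D3(BJ)/def2-SVP in the gas phase, unless something else is named, and a barrier is counted from the complex of the two partners. Further, by bond order is meant the Wiberg bond order in the IAO basis, by charge the IAO charge.

Starting from the reactant end, the landmark to locate is the saddle point: the transition state lies at 16% of the stretch of the path in which the bonds change. Judged by how far the bond changes have come, the transition state is early. The height of this saddle point comes out as a 12.2 kcal/mol barrier in electronic energy above the complex of the two partners at B3LYP-D3(BJ)/def2-SVP in the gas phase. Beside it stands a 14.8 kcal/mol barrier in electronic energy above the complex of the two partners at ωB97M-V/def2-TZVP//B3LYP-D3(BJ)/def2-SVP in the gas phase.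

What is the relation between the two new bonds at this saddle point? At the transition state, C6-C3 and S2-C7 are about equally far along.

Beyond the saddle point, the lengths and bond orders of the same two bonds are the things to look at. At 26% of the stretch of the path in which the bonds change the electronic energy at B3LYP-D3(BJ)/def2-SVP in the gas phase is 9.5 kcal/mol above the complex of the two partners, with C6-C3 at 1.97 Å (bond order 0.47), S2-C7 at 2.95 Å (0.36).

Each of the two bonds also has its own marker along the stretch, the place where its change is counted as halfway done. C6-C3 reaches half of its change at 31% of the stretch of the path in which the bonds change, and S2-C7 reaches half of its change at 38% of that stretch.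

Toward the product end, the place to look is again the pair of contacts that close the ring, C6-C3 and S2-C7. At 75% of the stretch of the path in which the bonds change the electronic energy at B3LYP-D3(BJ)/def2-SVP in the gas phase is 42.5 kcal/mol below the complex of the two partners, with C6-C3 at 1.48 Å (bond order 1.06), S2-C7 at 2.29 Å (0.90).

The last open question concerns the course as a whole, from the reactant end to the product end: the path runs in one stage.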